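Bonds to make and break, straight off the labels of `[CH2:2]=[S+:1][O-:8].O=[N+]([O-])c1ccc([C:7]#[CH:5])cc1>>O=[N+]([O-])c1ccc([C:7]2=[CH:5][CH2:2][S:1][O:8]2)cc1`: C2-C5 forms, O8-C7 forms, and nothing drawn breaks outright. The step drawn here, read from left to right, is a 1,3-dipolar cycloaddition of a sulfine (a thiocarbonyl oxide) to an alkyne. The left side has two molecules. The sulfine `[CH2:2]=[S+:1][O-:8]` is a chain of three heavy atoms: C2, a methylene end, is double-bonded to S1, and S1 is bonded to O8, with the formal plus on S1 and the formal minus on O8. The alkyne `[CH:5]#[C:7]c1ccc([N+](=O)[O-])cc1` is terminal: C5 carries one hydrogen, and C7 carries a benzene ring with a nitro group para to the alkyne. The right side is the single molecule `O=[N+]([O-])c1ccc([C:7]2=[CH:5][CH2:2][S:1][O:8]2)cc1`. The orientation as drawn puts C2 on the hydrogen-bearing carbon C5 and O8 on the aryl-bearing carbon C7; the opposite pairing, C2 on C7 and O8 on C5, is a different product and is not the one drawn here. C2-S1 drops to a single bond. C5-C7 drops to a double bond, the one double bond of the new ring. S1 and O8 carry no formal charge in the product. That ring is five-membered, made up of C7, C5, C2, S1 and O8. The class is one in which two molecules become one; each reaction energy is the difference between the separate, relaxed molecules of the two sides: what the product side has, less what the reactant side has; everything here is at B3LYP-D3(BJ)/def2-SVP in the gas phase, the geometries and harmonic frequencies too; free energies are for ideal gases at 298.15 K, each species at 1 atm. This step has an electronic reaction energy of -66.7 kcal/mol; in free energy it stands at -50.5 kcal/mol: a correction of +16.2 kcal/mol. By itself the entropy term is +12.4 kcal/mol: of two molecules' translation and rotation only one molecule's is left in the product; zero-point energy and thermal enthalpy make up the other +3.8 kcal/mol of the correction. Over all 22,021 computed steps in which two molecules become one, whatever their class, none larger than 28 non-hydrogen atoms, the corrections have their median at +18.1 kcal/mol; +16.1 kcal/mol to +19.7 kcal/mol holds four in five; without a class to go by, the estimate is the electronic reaction energy plus 18.1 kcal/mol, give or take 2.0 kcal/mol. That count is mostly of cycloadditions, though, and a whole class of any kind can lie outside its margin, often at about 15 kcal/mol. Within the class, over 679 counted steps, the correction has its median at +17.8 kcal/mol; +16.3 kcal/mol to +19.2 kcal/mol holds four of five; this step's own correction lies under that range. Knowing the class sharpens the estimate: add 17.8 kcal/mol to the electronic reaction energy of a further step to reach the one in free energy, margin 1.5 kcal/mol, as far as that range reaches from the median; a margin here is on the correction alone, not on the reaction energy's own accuracy. On this step the coarser rule gives -48.6 kcal/mol against -50.5 kcal/mol computed: 1.9 kcal/mol apart, inside the coarser rule's margin of 2.0 kcal/mol. By the class's rule the estimate is -66.7 kcal/mol plus 17.8 kcal/mol, or -48.9 kcal/mol: a gap of 1.6 kcal/mol to the computed -50.5 kcal/mol, outside that rule's margin of 1.5 kcal/mol; of the two the class's rule lands nearer. The def2-SVP basis is too small for the bonds of oxidised sulfur. This step's electronic reaction energy is better taken from ωB97M-V/def2-TZVP, which on the same geometries gives -53.3 kcal/mol.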